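I start with what is drawn. One molecule is `C/[N:6]=[NH+:9]/[CH2-:4]`. It has a chain of three reacting atoms: C4, N9, N6. C4 is a methylene end with a formal negative charge. N9 sits in the middle, bears one hydrogen and a formal positive charge. N6 carries a methyl group. The other molecule is `N/[CH:8]=[CH:3]\N`. Its two reacting carbons are C3 and C8, joined by a double bond. Each carries one hydrogen and one amino group.

Now the product, `C[N:6]1[CH:3](N)[CH:8](N)[CH2:4][NH:9]1`. I trace the connections. C4 is now attached to C8. N6 is now attached to C3. So C8-C4 forms and C3-N6 forms. C3-C8 drops to a single bond. N6-N9 drops to a single bond. The formal charges on C4 and N9 are gone. The product as drawn is a five-membered ring, with the two amino groups on neighbouring ring carbons and the methyl group still on its nitrogen.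

At the saddle point the reacting atoms form a ring of five atoms: C4, N9, N6, C3, C8. That is the step.

Next I need energies, and I fix the convention: energies are given in electronic energy at B3LYP-D3(BJ)/def2-SVP in the gas phase, unless something else is named, and a barrier is counted from the separated molecules. The saddle point and the minima on both sides were optimised at B3LYP-D3(BJ)/def2-SVP. Every other level is a single point on those geometries.

How high is the barrier at the geometry's own level? The computed answer is a barrier in electronic energy above the separated molecules at B3LYP-D3(BJ)/def2-SVP in the gas phase that comes to 6.2 kcal/mol.

What does the number become once the dispersion term is left out? Then I get a barrier in electronic energy above the separated molecules at B3LYP/def2-SVP//B3LYP-D3(BJ)/def2-SVP in the gas phase that comes to 13.7 kcal/mol. Stated as a shift, at B3LYP-D3(BJ)/def2-SVP, in electronic energy, the D3(BJ) dispersion term lowers the barrier, counted from the separated molecules, by 7.5 kcal/mol.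

Now I move on to the next level by name. What does it give for this saddle point? The single points yield a barrier in electronic energy above the separated molecules at M06-2X/def2-TZVP//B3LYP-D3(BJ)/def2-SVP in the gas phase that comes to 10.5 kcal/mol. Against the geometry's own level, in electronic energy in the gas phase, the change from B3LYP-D3(BJ)/def2-SVP to M06-2X/def2-TZVP//B3LYP-D3(BJ)/def2-SVP raises the barrier, counted from the separated molecules, by 4.3 kcal/mol.

One level remains. How high is the barrier there? The calculation finds a barrier in electronic energy above the separated molecules at ωB97M-V/def2-TZVP//B3LYP-D3(BJ)/def2-SVP in the gas phase that comes to 10.4 kcal/mol. As for its shift, in electronic energy in the gas phase, the change from B3LYP-D3(BJ)/def2-SVP to ωB97M-V/def2-TZVP//B3LYP-D3(BJ)/def2-SVP raises the barrier, counted from the separated molecules, by 4.2 kcal/mol.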